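`[CH:7]#[N+:5][CH2-:6].FC(F)(F)Oc1ccc([C:4]#[N:9])cc1`

C7-C4 and C6-N9 are the two bonds to make in `[CH:7]#[N+:5][CH2-:6].FC(F)(F)Oc1ccc([C:4]#[N:9])cc1>>FC(F)(F)Oc1ccc([C:4]2=[N:9][CH2:6][N:5]=[CH:7]2)cc1`. As drawn, from left to right, this step is a 1,3-dipolar cycloaddition of a nitrile ylide to a cyano group.

The left side holds two separate molecules. The small one, `[CH:7]#[N+:5][CH2-:6]`, is a chain of three heavy atoms: C7 is triple-bonded to N5, N5 bears the formal positive charge, and C6 is a methylene end that bears the formal negative charge. The other, `[N:9]#[C:4]c1ccc(OC(F)(F)F)cc1`, is a benzene ring with two groups para to each other, a cyano group made up of C4 and N9, and a trifluoromethoxy group. The right side holds one molecule, `FC(F)(F)Oc1ccc([C:4]2=[N:9][CH2:6][N:5]=[CH:7]2)cc1`, with a new five-membered ring of C4, N9, C6, N5 and C7, and it bears no formal charges. C7-C4 forms between the carbon end of the ylide's triple bond and the cyano carbon. C6-N9 forms between the methylene end and the cyano nitrogen. No pair of atoms bonded on the left comes apart on the right, and what is gone is one bond out of each triple bond. C4-N9, triple on the left, is drawn double on the right, and the triple bond at C7 is drawn double too. At the reacting atoms, C4 carries the aryl ring, C7 one hydrogen, C6 two hydrogens and N9 nothing further.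

Each reaction energy is the difference between the separate, relaxed molecules of the two sides: what the product side has, less what the reactant side has; the class is one in which two molecules become one; everything here is at B3LYP-D3(BJ)/def2-SVP in the gas phase, the geometries and harmonic frequencies too; free energies are for ideal gases at 298.15 K, each species at 1 atm. This step has an electronic reaction energy of -63.0 kcal/mol; in free energy it stands at -44.1 kcal/mol: a correction of +18.9 kcal/mol. The entropy term alone comes to +14.6 kcal/mol: the product is one molecule where two moved and turned freely, and that motion is now vibration; the remaining +4.3 kcal/mol of the correction comes from zero-point energy and thermal enthalpy. Class aside, over 22,021 computed steps in which two molecules become one, none larger than 28 non-hydrogen atoms, +18.1 kcal/mol is the median correction, and from +16.1 kcal/mol to +19.7 kcal/mol lie four in five; a step of an unknown class can go by this: add 18.1 kcal/mol to its electronic reaction energy, give or take 2.0 kcal/mol. That count is mostly of cycloadditions, though, and a whole class of any kind can lie outside its margin, often at about 15 kcal/mol. In this one class 39 steps are counted: median correction +18.8 kcal/mol, four fifths of them between +18.3 kcal/mol and +19.8 kcal/mol; this step's own correction lies inside that range. For a further step of the class: add 18.8 kcal/mol to its electronic reaction energy to obtain the one in free energy; margin 1.0 kcal/mol, that range's farthest reach from its median; the margins told here describe the correction's spread, not the reaction energy's accuracy. This step by the coarser rule: -44.9 kcal/mol, against -44.1 kcal/mol from the calculation, a gap of 0.8 kcal/mol, inside that rule's margin of 2.0 kcal/mol. With the class's median instead, -63.0 kcal/mol plus 18.8 kcal/mol makes -44.2 kcal/mol, 0.1 kcal/mol away from the computed -44.1 kcal/mol, inside the class's margin of 1.0 kcal/mol; of the two the class's rule lands nearer.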